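A bond forms here and a bond breaks, and I keep both in view.

`[Pd+:5](<-[P:4](C(C)C)(C(C)C)C(C)C)(<-[OH:1][B-:6]1(OCCO1)[c:3]1ccc(F)cc1)[c:2]1nc(C(=O)N=C(N)N)c(N)nc1Oc1ccc2ccccc2n1>>[Pd:5](<-[OH:1][B:6]1OCCO1)([c:3]1ccc(F)cc1)(<-[P:4](C(C)C)(C(C)C)C(C)C)[c:2]1c(Oc2ccc3ccccc3n2)nc(c(C(=O)N=C(N)N)n1)N`

The bond Pd5-C3 is completed, and C3-B6 is lost. The drawing shows a transmetalation from boron to palladium. I read the metal first: palladium holds the pyrazine carbon C2 and the oxygen O1. The phosphine is triisopropylphosphine, bound through P4. Boron holds O1, the fluorophenyl carbon C3 and the oxygens of the glycol ring. At the start C3 is bound to B6 and already reaches the fourth site on Pd5. The pyrazine also carries an amino group, an acylguanidine arm and a quinolinyloxy group, and these stay in place through the step. At the finish, boron holds O1 and the glycol oxygens, and the fluorophenyl ring sits on palladium. This is a single step of the cycle, from a complex taken as formed. I take my figures from a single calculation. Both geometries and energies were computed with a neural network potential named OrbMol v2. I hold those figures back for now and turn to the blind forecast.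

The forecaster saw a cationic palladium centre with the aryl carbon already leaning into the site opposite P4, and reasoned that the cost of opening a site had largely been paid. That left only a shift around the ring of Pd5, O1, B6 and C3. It judged the aryl carbon on the anionic boron to be nucleophilic, and it took the separation of charge as a strong push toward transfer. It also weighed the brakes: the glycol ester kept boron fairly Lewis acidic and held C3 tighter, the fluorine took a little from the aryl group, and the phosphine sat opposite the incoming carbon. It settled on a moderate barrier rather than a free slide. It pictured C3 bridging at the transition state, with the transfer early to central. It thought the finish clearly downhill, with the charges neutralised and a strong bond from metal to aryl, at some cost from the aryl groups sitting side by side.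

Now I open the calculation. The potential was fitted to ωB97M-V with def2-TZVPD. I begin with the geometry. Around Pd5, C3 faces P4 and O1 faces C2 at the top. Pd5-C3 moves from 2.35 Å at the outset to 2.14 Å at the top and to 2.05 Å at the finish. For the forming bond at the transition state the guess stood at 2.22 Å, 0.08 Å too long. C3-B6 is 1.65 Å at the outset and 2.02 Å at the top. The forecast of 1.85 Å for the breaking bond at the transition state came out 0.17 Å too short. Pd5-P4 passes from 2.25 Å at the outset to 2.33 Å at the top and to 2.40 Å at the finish. At the outset the angle C2-Pd5-C3 is 103°, at the top 93°, at the finish 85°. At the top Pd5-C2 stands at 1.97 Å; it is 1.96 Å at the outset and 1.96 Å at the finish. Pd5-O1 runs from 2.17 Å at the outset to 2.18 Å at the top. Then I turn to the energy. The scale is gas-phase electronic energy, from the starting form. The step needs a climb of 8.3 kcal/mol to the saddle point. A single initial conformer underlies the barrier. On the barrier the forecaster said 10.0 kcal/mol, which is 1.7 kcal/mol too high. The second minimum sits 1.6 kcal/mol below the first. The guess for the end minus the start, -13.0 kcal/mol, turned out 11.4 kcal/mol too low. The second minimum faces a return barrier of 9.9 kcal/mol.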